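Both reactants, `C[C@@H:8]1[CH2:4][C:7](CC#N)=[N:1]1` and `C[C@@H:8]1[CH2:4][C:7](C(=O)C(F)(F)F)=[N:1]1`, are drawn with a four-membered ring that holds one nitrogen and one carbon-nitrogen double bond. C8 carries a methyl group, C4 is a ring methylene, and C7, the doubly bound ring carbon, carries the group that differs between the members: cyanomethyl in one, trifluoroacetyl in the other. In the step, C4-C8 breaks, C4-C7 rises to a double bond, N1-C8 rises to a double bond and C7-N1 drops to a single bond. The varied group stands on C7, whose two ring bonds both change order, and C7 is directly bonded to C4, one end of the breaking bond. The two groups also differ in what touches C7: in the cyanomethyl group a saturated methylene lies between C7 and the cyano group, while in the trifluoroacetyl group the carbonyl carbon is bonded to C7 directly.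

The forecaster reasoned that the substituent would act at one remove, through the electron distribution at C7. The forecaster pictured a ring twisting open as its electrons spread over N1, C7, C4 and C8. From the structures one would expect a carbonyl on C7 to take part in that delocalization and to carry some of the developing charge onto its oxygen. The trifluoromethyl group should make that carbonyl a stronger acceptor. The forecaster judged that the cyanomethyl group could act only inductively through its methylene. Part of the help should already be present in the reactant, so only a partial lowering of the barrier would remain. The forecaster expected the trifluoroacetyl member to have the lower barrier, and it guessed a definite size for the gap.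

Energies are given in electronic energy at ωB97M-V/def2-TZVP//B3LYP-D3(BJ)/def2-SVP in the gas phase, unless something else is named, and a barrier is counted from the reactant at its lowest located minimum. As to which member has which barrier, the blind forecast that the trifluoroacetyl member would have the lower barrier holds: the barrier in electronic energy above the reactant at its lowest located minimum at ωB97M-V/def2-TZVP//B3LYP-D3(BJ)/def2-SVP in the gas phase for the cyanomethyl member, 34.9 kcal/mol, is higher than that for the trifluoroacetyl member, 32.9 kcal/mol. The blind forecast of 2.0 kcal/mol for the gap by which the trifluoroacetyl member would lie below the other, both barriers taken in electronic energy above the reactant at its lowest located minimum at ωB97M-V/def2-TZVP//B3LYP-D3(BJ)/def2-SVP in the gas phase, came out exactly right, which counts as a hit. With the trifluoroacetyl group in place of the cyanomethyl group on C7, the barrier in electronic energy above the reactant at its lowest located minimum at ωB97M-V/def2-TZVP//B3LYP-D3(BJ)/def2-SVP in the gas phase of the trifluoroacetyl member lies 2.0 kcal/mol below that of the cyanomethyl member.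

Next come the transition states of the two members. Bond orders are Wiberg bond orders in the IAO basis, at B3LYP-D3(BJ)/def2-SVP. The bond to ask about is C4-C8, which joins the neighbour of C7 to the carbon bearing the methyl group. For this breaking bond, the share of its change in bond order that C4-C8 has made at the transition state of the cyanomethyl member, 44%, and that at the transition state of the trifluoroacetyl member, 45%, are about the same. Along the path as a whole, the transition state is central in both members.

The step ends in the open-chain products `C=C(CC#N)/N=C/C` and `C=C(/N=C/C)C(=O)C(F)(F)F`, and for these end points the reaction energy in electronic energy between the separate, relaxed molecules of the two sides at ωB97M-V/def2-TZVP//B3LYP-D3(BJ)/def2-SVP in the gas phase for the cyanomethyl member, -3.7 kcal/mol, is higher than that for the trifluoroacetyl member, -5.5 kcal/mol. For the level on which the structures were optimised, the barrier in electronic energy above the reactant at its lowest located minimum at B3LYP-D3(BJ)/def2-SVP in the gas phase for the cyanomethyl member, 32.1 kcal/mol, is higher than that for the trifluoroacetyl member, 30.1 kcal/mol.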